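Which bonds change in the step `Clc1ccccc1[C:2]([CH:10]=[C:6]=[O:5])=[O:4].CO[C:1]#[CH:3]>>CO[c:1]1[o:4][c:2](-c2ccccc2Cl)[cH:10][c:6](=[O:5])[cH:3]1`, and what barrier belongs to it? In `Clc1ccccc1[C:2]([CH:10]=[C:6]=[O:5])=[O:4]` the ketene carbon C6 carries O5 and is doubly bonded to C10, which bears one hydrogen and links the ketene unit to the carbonyl carbon C2. C2 carries O4 and the aryl ring, whose chlorine stands ortho to C2. In `CO[C:1]#[CH:3]` the alkyne carbon C1 carries the methoxy group, and the alkyne carbon C3 carries a hydrogen. The step drawn here, read from left to right, is a [4+2] cycloaddition of an alpha-oxoketene with an alkyne to a 4H-pyran-4-one.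

The oxoketene supplies the four-atom chain O4, C2, C10 and C6, and the alkyne supplies the two-atom unit C1 and C3. Two bonds form, one at each end of that chain. O4-C1 is a new bond between the carbonyl oxygen and the methoxy-bearing carbon. C6-C3 is a new bond between the ketene carbon and the hydrogen-bearing alkyne carbon. The two ends of the alkyne are therefore distinct in the product: C1 is bonded to oxygen and C3 to carbon. Nothing breaks away from either molecule. The carbonyl bond O4-C2 drops to a single bond, and the ketene bond C10-C6 drops to a single bond. C2-C10, drawn single in the oxoketene, rises to a double bond. C1-C3, a triple bond in the alkyne, drops to a double bond.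

New in `CO[c:1]1[cH:3][c:6](=[O:5])[cH:10][c:2](-c2ccccc2Cl)[o:4]1` is a six-membered ring of five carbons and one oxygen. Its oxygen O4 now bears two ring carbons, and its carbon C6 now bears two ring carbons and the exocyclic oxygen O5.

Both barriers are electronic energies in the gas phase, counted from the separated molecules, on geometries from B3LYP-D3(BJ)/def2-SVP. Between B3LYP-D3(BJ)/def2-SVP and ωB97M-V/def2-TZVP this step's barrier moves by +6.8 kcal/mol: from 2.8 kcal/mol to 9.6 kcal/mol. Over 127 steps of the class, computed alike, that change has a median of +7.4 kcal/mol; its middle eight tenths run from +6.1 kcal/mol to +8.2 kcal/mol: this step lies inside that span. Add the class's median to a barrier at B3LYP-D3(BJ)/def2-SVP: in eight of ten or more of these steps the sum lay within 1.3 kcal/mol of the barrier at ωB97M-V/def2-TZVP; on a next step of the class allow for as much. For this step the sum is 10.2 kcal/mol and the barrier at ωB97M-V/def2-TZVP 9.6 kcal/mol: 0.6 kcal/mol apart, within the allowance; with nothing added the two barriers lie 6.8 kcal/mol apart; this step is one of the 127 steps counted.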